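Notes for later, from the drawn structures: `c1(ccccc1)-c1c(C)nc2c(n1)cc(NC[C:9]#[CH:5])cc2.C1CCCCC1[N:3]=[N+:6]=[N-:7]>>Cc1nc2ccc(NC[c:9]3[cH:5][n:7][n:6][n:3]3C3CCCCC3)cc2nc1-c1ccccc1`. In the substrate C5 is the terminal alkyne carbon with its hydrogen, and C5-C9 is drawn as a triple bond. C9 carries a methylene group. That group links it to an amine nitrogen on a fused ring system with a methyl and a phenyl group. In the cyclohexyl azide N3 bears the cyclohexyl ring, N6 is the central nitrogen and N7 the terminal one. Two bonds form, C5-N7 and C9-N3. The product holds a new five-membered ring with three nitrogens in a row.

Read left to right, the step is a cycloaddition of an azide to a terminal alkyne that gives the 1,5-triazole.

Now a blind forecast. The forecaster was shown the drawings, the changing bonds, the method and the questions, but no number. The forecaster judged that neither partner was strongly activated. It reasoned that the methylene group would separate the alkyne from the amine nitrogen and the ring system. The alkyne should then behave almost like a simple alkyl acetylene. The forecaster thought the cyclohexyl azide would behave as an ordinary alkyl azide. The barrier should then be mainly the cost of bending both azide and alkyne. The forecaster expected a further penalty because the azide could lie against the large ring system in the reactants. Part of that attraction would be lost at the saddle point, though some contact might survive there.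

For the two forming bonds, the forecaster reasoned that the cyclohexyl group on N3 and the substituent on C9 would meet in this regiochemistry. It expected repulsion between them to keep C9-N3 somewhat longer. It expected the terminal carbon C5 to approach N7 more closely, and that would make C5-N7 slightly shorter.

Geometries and energies are those of OrbMol v2, which is a neural network potential. The potential approximates ωB97M-V with def2-TZVPD. Energies and geometries both include a correction from a small network trained on similar steps at the potential's target DFT level. For all that comes next, the scale is gas-phase electronic energy, from the complex of the two partners.

The calculation puts the step at a 24.4 kcal/mol barrier. The blind forecast of 23.0 kcal/mol for the barrier turned out 1.4 kcal/mol too low. For the step as a whole, there is a reaction energy of -69.0 kcal/mol from the first minimum to the last. One arrangement and conformer of the partners was followed, and a lower one is not ruled out.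

Next, the bonds of the saddle structure. The charges and the Wiberg bond orders were computed with GFN2-xTB. Within the azide, the computation returns N3-N6 with a bond order of 1.48 at the saddle point and N6-N7 with a bond order of 2.04. The alkyne unit comes with C5-C9 with a bond order of 2.58. The two forming bonds stand at C5-N7 with a bond order of 0.30 and C9-N3 with a bond order of 0.24.

Now distances. The ring of the product has C5-N7 of length 1.35 Å in the path's last minimum and C9-N3 at 1.36 Å at the product end. On the terminal carbon, the computation shows C5-N7 of length 2.09 Å at the saddle. The guess of 2.13 Å for C5-N7 lay 0.04 Å too long. On the substituted side, the optimised structure shows C9-N3 at 2.16 Å at the saddle. The guess of 2.19 Å for C9-N3 turned out 0.03 Å too long.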